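The structures can be read before any energy is named. In `C/[N+:1]([CH2-:8])=[CH:2]/C.C/[CH:3]=[CH:4]/CC#N>>C[N:1]1[CH2:8][C@H:3](C)[C@@H:4](CC#N)[C@H:2]1C` the dipole `[CH2-:8]/[N+:1](C)=[CH:2]\C` meets the alkene `C/[CH:3]=[CH:4]/CC#N`. The dipole has a methyl group on N1, a methyl group on C2 and an unsubstituted methylene end at C8. The alkene has a methyl group on C3, and C4 carries a methylene bearing the cyano group. Two bonds form, C2-C4 and C8-C3, while C2-N1 and C4-C3 each drop to a single bond. The product `C[C@@H:2]1[C@H:4](CC#N)[C@@H:3](C)[CH2:8][N:1]1C` is a five-membered ring containing N1. The one change is on C2: in the vinyl member, `C=C/[CH:2]=[N+:1](\[CH2-:8])C`, a vinyl group stands where the methyl group stood. C2 gains a bond in the step, and the varied group sits directly on it. Both members are taken through the endo transition state.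

The forecaster reasoned that the methyl group on C2 would give a small inductive push and little else. The vinyl group should extend the delocalized system of the dipole. It should also take up partial charge or unpaired character at C2 in a transition state where C2-C4 would still be long. That conjugation would also stabilize the starting dipole and would be partly lost on pyramidalization at C2. The forecaster judged the gain at the transition state to outweigh this loss. The methyl member would have nothing to take up that character. The forecaster expected the vinyl member to have the lower barrier, and it guessed a size for the gap.

Unless something else is named, an energy here is an electronic energy at ωB97M-V/def2-TZVP on geometries from B3LYP-D3(BJ)/def2-SVP in the gas phase and a barrier is counted from the separated molecules. On the order of the two barriers, the blind forecast that the vinyl member would have the lower barrier holds: the barrier in electronic energy above the separated molecules at ωB97M-V/def2-TZVP//B3LYP-D3(BJ)/def2-SVP in the gas phase for the vinyl member, 3.3 kcal/mol, is lower than that for the methyl member, 4.5 kcal/mol. For the gap itself, the blind forecast of 1.5 kcal/mol for the gap by which the vinyl member would lie below the other, both barriers taken in electronic energy above the separated molecules at ωB97M-V/def2-TZVP//B3LYP-D3(BJ)/def2-SVP in the gas phase, came out 0.3 kcal/mol too large, which counts as a hit. Across the pair, the barrier in electronic energy above the separated molecules at ωB97M-V/def2-TZVP//B3LYP-D3(BJ)/def2-SVP in the gas phase of the methyl member lies 1.2 kcal/mol above that of the vinyl member.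

What do the two transition states look like? By bond order is meant the Wiberg bond order in the IAO basis, by charge the IAO charge, at B3LYP-D3(BJ)/def2-SVP. The varied group sits on C2, and the bond that C2 forms is the one to ask about next. The two members are about the same in the share of its change in bond order that C2-C4 has made, the charge on C2, the charge on C4 and the charge on C3, all at the transition state. At the other terminus of the dipole stands C8-C3. In the optimised structures, C8-C3 has made 33% of its change in bond order at the transition state of the vinyl member, and C8-C3 has made 28% of its change in bond order at the transition state of the methyl member. Within the methyl member, at the transition state of the methyl member, C8-C3 and C2-C4 are about equally far along. For the pair as a whole, the transition state is early in both members.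

Where the step ends is the next question. The calculation finds that the reaction energy in electronic energy between the separate, relaxed molecules of the two sides at ωB97M-V/def2-TZVP//B3LYP-D3(BJ)/def2-SVP in the gas phase for the vinyl member, -68.7 kcal/mol, is higher than that for the methyl member, -71.8 kcal/mol. The barriers can also be set beside a second pair of numbers. The barrier in electronic energy above the separated molecules at B3LYP-D3(BJ)/def2-SVP in the gas phase for the methyl member, 0.7 kcal/mol, is higher than that for the vinyl member, -0.6 kcal/mol.

The atom left to look at is C8. In the calculation, the charge on C8 at the transition state of the methyl member, -0.29 e, is more negative than that at the transition state of the vinyl member, -0.24 e. Does the charge on C8 at the transition state go along with the barrier here? In this pair the lower barrier in electronic energy above the separated molecules at ωB97M-V/def2-TZVP//B3LYP-D3(BJ)/def2-SVP in the gas phase goes with the less negative charge on C8 at the transition state.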